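`[CH3:9][OH:6].COC[C:8](c1ccc(C(F)(F)F)cc1)=[O:4]>>[CH2:9]=[O:6].COC[C@@H:8](c1ccc(C(F)(F)F)cc1)[OH:4]`

`[CH3:9][OH:6].COC[C:8](c1ccccc1Cl)=[O:4]>>[CH2:9]=[O:6].COC[C@@H:8](c1ccccc1Cl)[OH:4]`

The pair shown is made of two reactions of a single class: from left to right as drawn, an uncatalysed transfer of two hydrogens from an alcohol to a carbonyl group each time.

A single group separates the two structures: C8 bears a 4-(trifluoromethyl)phenyl ring in the 4-(trifluoromethyl)phenyl member and a 2-chlorophenyl ring in the 2-chlorophenyl member. In each member the left-hand side holds two molecules, methanol and a ketone. C9 is the methanol carbon; it carries O6 and H9, and O6 carries H6. C8 is the carbonyl carbon of the ketone, double-bonded to O4, and it carries a methoxymethyl group as well as the ring. The right-hand side holds formaldehyde and a secondary alcohol. The bonds that differ between the two sides are the same in both members. H9-C8 and H6-O4 are new bonds on the right-hand side, while H9-C9 and O6-H6 are lost. C9-O6 rises to a double bond, the carbonyl group of formaldehyde. C8-O4 drops to a single bond, and O4 is now the hydroxyl oxygen of the alcohol. The changed ring stands on C8 on both sides, directly on an atom whose bonds change. Its chlorine sits on the ring carbon adjacent to the one joined to C8. Its trifluoromethyl group sits on the ring carbon opposite the one joined to C8.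

Right-hand side less left-hand side, taken between the separate, relaxed molecules of the two sides: that is either member's reaction energy; what is compared throughout is the electronic reaction energy at B3LYP-D3(BJ)/def2-SVP; in the solvent model no structure is relaxed again: reactants and products stand as optimised in the gas phase; lower means further towards the negative; at 1.0 kcal/mol or less apart, two reaction energies are too close to call.

In the gas phase the reaction energy of the 4-(trifluoromethyl)phenyl member is 7.2 kcal/mol and that of the 2-chlorophenyl member 1.7 kcal/mol; the 2-chlorophenyl member's reaction energy is the lower of the two, by 5.5 kcal/mol.

Taken in a conductor-like polarizable continuum model of toluene, the reaction energy is 7.2 kcal/mol in the 4-(trifluoromethyl)phenyl member's case and 2.7 kcal/mol in the 2-chlorophenyl member's: a difference of 4.5 kcal/mol, and the 2-chlorophenyl member lies lower.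

The difference, the 2-chlorophenyl member's reaction energy less the 4-(trifluoromethyl)phenyl member's, is itself a reaction energy: that of a formal exchange, the 2-chlorophenyl member's reaction run forwards and the 4-(trifluoromethyl)phenyl member's run backwards.

The step from the gas phase to the conductor-like model of toluene changes the reaction energy of the 4-(trifluoromethyl)phenyl member by 0.0 kcal/mol and that of the 2-chlorophenyl member by +1.0 kcal/mol; with its sign, the difference is -5.5 kcal/mol before and -4.5 kcal/mol after the change, 1.0 kcal/mol apart.

From 215 reactions of this class 242 pairs were formed and counted: the median shift of a reaction energy is 0.5 kcal/mol in size, the median change of a difference 0.3 kcal/mol; eight in ten differences change by 0.6 kcal/mol or less; a lower member can be named in the gas phase in 153 pairs: in the conductor-like model of toluene the same member is lower in 146, the other in none, and the call is too close in 7; this pair is part of that count.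

For one more pair from the class, carry the difference in the gas phase over unchanged; eight times out of ten the difference in the conductor-like model of toluene lies within 0.6 kcal/mol of that; the ranking is kept in 146 of 153 ranked pairs; the 0.3 kcal/mol of a difference compares with 0.5 kcal/mol for a reaction energy on its own: larger, though not double; agreement between the two settings is counted; the accuracy of the continuum model is a separate matter.

Carried over unchanged, this pair's difference would be off by 1.0 kcal/mol, outside the 0.6 kcal/mol allowed; and the 2-chlorophenyl member keeps the lower reaction energy from the gas phase to the conductor-like model of toluene.

How often such an estimate holds was counted on some computed cases of the class; for further cases it may hold less often.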